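Which bonds change in the step drawn below, and how high is its barrier?

In `C=C(C)/[CH:9]=[CH:4]\[CH:6]=[CH:7]/[CH2:2]C(F)(F)F>>C=C(C)[CH2:9]/[CH:4]=[CH:6]\[CH:7]=[CH:2]\C(F)(F)F`, the trifluoromethyl group sits on C2, which also bears H2 and a second hydrogen, and an isopropenyl group sits on C9 at the other end of the reacting chain. The step drawn here, read from left to right, is a [1,5]-sigmatropic hydrogen shift.

The reactant `C=C(C)/[CH:9]=[CH:4]\[CH:6]=[CH:7]/[CH2:2]C(F)(F)F` is an open-chain triene. Its three carbon-carbon double bonds alternate with single bonds along the chain: the terminal one in the isopropenyl group, then C4-C9, then C7-C6. Both C4-C9 and C7-C6 are drawn cis. C2 is a saturated carbon attached to C7. The reacting carbons are five in a row: C2, C7, C6, C4 and C9. C4, C6 and C7 each bear one hydrogen and no other substituent, and C9 bears one hydrogen beside the isopropenyl group.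

Six bonds change in this step. The H2-C2 bond breaks and the H2-C9 bond forms, so H2 ends on the carbon at the opposite end of the five-carbon stretch. C2-C7 rises to a double bond, and C6-C4 rises to a double bond. C7-C6 drops to a single bond, and C4-C9 drops to a single bond. No carbon-carbon bond forms or breaks, and no ring is drawn on either side. The isopropenyl double bond, its methyl group and the trifluoromethyl group keep all their bonds.

The product `C=C(C)[CH2:9]/[CH:4]=[CH:6]\[CH:7]=[CH:2]\C(F)(F)F` has a new conjugated diene, with C6-C4 drawn cis and C2-C7 drawn trans. C9 is now a saturated carbon bearing two hydrogens, the former H2 among them, and C2 now bears one hydrogen and the trifluoromethyl group at the end of that diene.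

In this class one molecule passes through the saddle point; level, geometries and harmonic frequencies: B3LYP-D3(BJ)/def2-SVP; an ideal gas, 298.15 K, 1 atm; barriers count from the reactant at its lowest located minimum. A Gibbs free energy of activation adds to the electronic barrier the changes in zero-point energy, thermal enthalpy and, times minus the temperature, entropy. 36.3 kcal/mol in electronic energy, 33.7 kcal/mol in free energy: a correction of -2.6 kcal/mol. In the 610 reactions counted for this class the median correction is -1.9 kcal/mol, four in five from -2.9 kcal/mol to -1.1 kcal/mol; here it lies inside that range. Among these reactions a correction of -1.9 kcal/mol brought the electronic barrier to the one in free energy, within a margin of 1.0 kcal/mol, in at least four cases in five. 36.3 kcal/mol less 1.9 kcal/mol leaves 34.4 kcal/mol; computed: 33.7 kcal/mol; the gap, 0.7 kcal/mol, lies inside the margin.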